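The forecaster could see the structures and which bonds change. It could see no number of the calculation, neither an energy nor a length. The step as drawn is `N#C[C:7]1=[C:5](Br)[C@H:6]2O[C@@H:3]1[CH:2]=[CH:1]2>>N#C[C:7]#[C:5]Br.o1[cH:6][cH:1][cH:2][cH:3]1`. The step drawn here, read from left to right, is a retro-Diels-Alder loss of an alkyne from a 7-oxanorbornadiene to a furan.

What do the structures show? The reactant `N#C[C:7]1=[C:5](Br)[C@@H:6]2[CH:1]=[CH:2][C@H:3]1O2` holds a ring of carbons, C1, C2, C3, C7, C5 and C6, with an oxygen bridging C6 and C3. C6 is joined to C5, which bears the bromine, and C3 is joined to C7, which bears the cyano group. C5 and C7 share a double bond, and C1 and C2 share the other one. C6-C5 and C3-C7 break in the step. What remains is the furan `[cH:2]1[cH:1][cH:6]o[cH:3]1`, whose ring is made of C6, C1, C2, C3 and the oxygen. C7 and C5 leave as the alkyne `N#C[C:7]#[C:5]Br`, in which C7-C5 is a triple bond.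

How high should the climb be? The forecaster reasoned that regaining the furan ring would make this cleavage easier. It argued that the electron-poor alkyne would stabilize the adduct. The forecaster judged the barrier from those two opposing effects.

What should the breaking bonds look like? Both breaking bonds would stretch beyond a normal single bond. The forecaster reasoned that the cyano group on C7 would stabilize negative charge and radical character there. C3-C7 should therefore be the longer bond at the transition state. The forecaster judged the bromine on C5 to be a weaker substituent, and it expected C6-C5 to stay the shorter bond.

Where on the path should the transition state lie? The forecaster expected the step to be endothermic. It concluded that the transition state should therefore be late.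

Now the calculation, with the energies first. Energies are given in electronic energy at ωB97M-V/def2-TZVP//B3LYP-D3(BJ)/def2-SVP in the gas phase and a barrier is counted from the minimum at the reactant end of the path, unless something else is named. The step as a whole carries a 19.0 kcal/mol reaction energy between the minima at the two ends of the path, in electronic energy at ωB97M-V/def2-TZVP//B3LYP-D3(BJ)/def2-SVP in the gas phase. The calculation finds a barrier that comes to 42.5 kcal/mol above the minimum at the reactant end of the path, in electronic energy at ωB97M-V/def2-TZVP//B3LYP-D3(BJ)/def2-SVP in the gas phase. The blind forecast of 30.0 kcal/mol for the barrier in electronic energy above the minimum at the reactant end of the path at ωB97M-V/def2-TZVP//B3LYP-D3(BJ)/def2-SVP in the gas phase was 12.5 kcal/mol too low.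

How far do the two bonds stretch? The path opens with C6-C5 measuring 1.55 Å at the reactant end of the path and C3-C7 measuring 1.57 Å. The saddle point shows C6-C5 measuring 1.93 Å at the transition state. The forecast of 2.12 Å for C6-C5 was 0.19 Å too long. The same structure has C3-C7 measuring 2.54 Å. The forecast of 2.30 Å for C3-C7 was 0.24 Å too short.

How much of each bond has gone at that point? The bond orders are of Wiberg's kind, in the IAO basis and the charges are IAO charges, at B3LYP-D3(BJ)/def2-SVP. The two breaking bonds appear as C6-C5 with a bond order of 0.50 at the transition state and C3-C7 with a bond order of 0.21. C6-C5 has made 48% of its change in bond order, and C3-C7 has made 77% of its change in bond order. On average the two breaking bonds stand at 63% of their change in bond order. The computed structure has a synchronicity of 0.77 at the transition state.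

What of the bonds that stay? The future furan ring shows C6-C1 with a bond order of 1.25 at the transition state, C2-C3 with a bond order of 1.38 and C1-C2 with a bond order of 1.51. The departing alkyne has C7-C5 with a bond order of 2.22.

What does the path look like as a whole? The path runs in one stage. Along the path C3-C7 changes before C6-C5. At the transition state, C3-C7 is further along than C6-C5. The blind forecast that the transition state would be late holds: the transition state is late.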